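`C[B:6](C)[C@H:2]1[CH:5]=[CH:7][CH:9]=[C:3]1Br>>C[B:6](C)[C@@H:5]1[CH:2]=[C:3](Br)[CH:9]=[CH:7]1`

`C[B:6](C)[C@@H:2]1[CH:5]=[CH:7][CH:9]=[C:3]1C(F)F>>C[B:6](C)[C@H:5]1[CH:2]=[C:3](C(F)F)[CH:9]=[CH:7]1`

Read from left to right, both reactions drawn here are of one class: each is a [1,5]-sigmatropic shift of a boryl group around a cyclopentadiene ring.

The two reactants differ in the group on C3: the bromo member carries a bromine atom there, the difluoromethyl member a difluoromethyl group. Each reactant is built on a ring of five carbon atoms with two carbon-carbon double bonds. The ring atom C2 is saturated and carries one hydrogen and the boron atom B6, which bears two methyl groups. Round the ring from C2 the atoms run C5, C7, C9, C3 and back to C2, with the double bonds at C5-C7 and C9-C3. In both reactions B6-C5 forms and B6-C2 breaks, which moves the dimethylboryl group from C2 to its ring neighbour C5. In the ring, C2-C3 and C7-C9 each rise to a double bond, while C5-C7 and C9-C3 each drop to a single bond. C3 forms and breaks no bond to boron; it stands directly next to C2, the atom that loses B6, and has no bond to C5. Each product is again a cyclopentadiene, with C5 as its saturated ring atom, bearing hydrogen and the dimethylboryl group, and with the bromine atom or the difluoromethyl group on the doubly bonded C3.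

Which barrier is the lower is said only for gaps over 1.0 kcal/mol; either member's barrier starts from the reactant at its lowest located minimum; no structure is optimised anew for either level: the geometries are those of B3LYP-D3(BJ)/def2-SVP; the kind of energy and the medium stay the same throughout: electronic energy, in the gas phase. At B3LYP-D3(BJ)/def2-SVP one finds a barrier of 4.7 kcal/mol for the bromo member and of 7.1 kcal/mol for the difluoromethyl member; the gap is 2.4 kcal/mol, and the lower barrier is the bromo member's. The bromo member's barrier stands at 5.6 kcal/mol and the difluoromethyl member's at 7.3 kcal/mol at B3LYP-D3(BJ)/def2-TZVP; between the two lies a gap of 1.7 kcal/mol, the bromo member being the lower. With the change of level the bromo member's barrier moves by +0.9 kcal/mol and the difluoromethyl member's by +0.2 kcal/mol: the gap (the difluoromethyl member's barrier less the bromo member's) goes from +2.4 kcal/mol to +1.7 kcal/mol and so moves by 0.7 kcal/mol. Across 71 counted pairs of 53 reactions in this class, a gap moves by 0.2 kcal/mol in the median where a barrier moves by 0.8 kcal/mol (sizes alone), and by 0.5 kcal/mol or less in eight pairs of ten; where the gap is called at B3LYP-D3(BJ)/def2-SVP, in 45 pairs, the order holds at B3LYP-D3(BJ)/def2-TZVP in 38, turns in none and is too close to call in 7; the count takes in this pair too. Should a further pair of this class come up, the gap at B3LYP-D3(BJ)/def2-SVP stands for the gap at B3LYP-D3(BJ)/def2-TZVP, give or take 0.5 kcal/mol in eight cases of ten; the barriers themselves move at least twice as far: 0.8 kcal/mol in the median against 0.2 kcal/mol; the 0.5 kcal/mol comes from the spread of the gaps' moves and says nothing of the error of either level. With 0.7 kcal/mol, the move of this pair's gap lies beyond the allowance of 0.5 kcal/mol; the bromo member has the lower barrier at B3LYP-D3(BJ)/def2-SVP and at B3LYP-D3(BJ)/def2-TZVP alike: the order holds.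

How often such an estimate holds was counted on some computed cases of the class; for further cases it may hold less often.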